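`O=[C:6]1[NH:8][C:1](=O)[CH2:7]1`

Which groups sit on the reacting atoms? C1 and C6 each bear a carbonyl oxygen, N8 bears one hydrogen and C7 bears two. The step as drawn is `O=[C:6]1[NH:8][C:1](=O)[CH2:7]1>>O=[C:6]=[CH2:7].O=[C:1]=[NH:8]`. A class means here the same pattern of bonds that form, break or change their order, between the same elements; its members are steps of two public data sets, computed anew.

What is the reactant? The molecule `O=[C:6]1[CH2:7][C:1](=O)[NH:8]1` is a cyclic imide, and its drawn ring has four atoms. Counted around the ring, the atoms run C1, C7, C6, N8 and back to C1. N8 links the two carbonyl carbons through its two ring bonds, and the methylene carbon C7 links them as well. All three species are neutral as drawn.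

Which bonds are lost? C7-C1 breaks. N8-C6 breaks. These two bonds lie opposite each other in the drawn ring and share no atom, so the ring comes apart into two molecules. C6 and C7 stay joined in one of them, C1 and N8 in the other.

What is new in the products? C7-C6 rises to a double bond, and C6 now bears two double bonds, one to C7 and one to its oxygen, in ketene, `C=C=O`. N8-C1 rises to a double bond, and C1 now bears two double bonds, one to N8 and one to its oxygen, in isocyanic acid, `N=C=O`.

Which atoms stay as they are drawn? Each carbonyl oxygen stays on its carbon, the two hydrogens stay on C7 and the third stays on N8.

What do the reacting atoms form at the saddle point? C1, C6, C7 and N8 form a ring of four atoms there.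

Electronic energies in the gas phase, barriers from the minimum at the reactant end of the path; both levels on geometries from B3LYP-D3(BJ)/def2-SVP. At M06-2X/def2-TZVP this step's barrier is 49.1 kcal/mol, at ωB97M-V/def2-TZVP 49.7 kcal/mol: a move by +0.6 kcal/mol. The class's own record, 85 steps computed alike: a median move of +0.6 kcal/mol, eight of ten from -0.3 kcal/mol to +1.7 kcal/mol: this step lies inside that span. The barrier at M06-2X/def2-TZVP with the class's median added came within 1.1 kcal/mol of the barrier at ωB97M-V/def2-TZVP in eight of ten or more of these steps: allow for as much on a next step of the class. For this step the sum is 49.7 kcal/mol and the barrier at ωB97M-V/def2-TZVP 49.7 kcal/mol: 0.0 kcal/mol apart, within the allowance; taken as it is, the barrier at M06-2X/def2-TZVP misses that at ωB97M-V/def2-TZVP by 0.6 kcal/mol; this step is itself among the 85 steps counted.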